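`COC/[N:8]=[C:7](\C)[O:9][C:4](C)=O>>COC[N:8]([C:7](C)=[O:9])[C:4](C)=O`

`C[Si](C)(C)C/[N:8]=[C:7](\C)[O:9][C:4](C)=O>>C[Si](C)(C)C[N:8]([C:4](C)=O)[C:7](C)=[O:9]`

As drawn, from left to right, either reaction is a Mumm rearrangement.

The reacting core is the same in the methoxymethyl member and the (trimethylsilyl)methyl member. Each starting molecule has a central carbon, C7, which carries a methyl group, a double bond to the nitrogen N8 and a single bond to the oxygen O9. O9 is also bonded to C4, the carbonyl carbon of an acetyl group, so the acetyl group starts out on oxygen. In the reaction it passes to nitrogen: N8-C4 forms and O9-C4 breaks. C7-O9 rises to a double bond and C7-N8 drops to a single bond, which makes C7 the carbonyl carbon of an acetyl group as well.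

The one group that is changed is the substituent on N8, an atom that gains a bond. In the methoxymethyl member, N8 carries a methylene joined to a methoxy oxygen. In the (trimethylsilyl)methyl member, N8 carries a methylene joined to a silicon atom with three methyl groups. Each methylene carbon is bonded directly to N8, and the oxygen or silicon lies one bond beyond it. Each product is an imide, in which N8 bears two acetyl groups and its original substituent.

The two barriers have one kind of zero: the reactant at its lowest located minimum; the numbers compared are electronic energies at B3LYP-D3(BJ)/def2-SVP; no lower barrier is named where the two lie within 1.0 kcal/mol; the geometries come from the gas phase for both media.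

In the gas phase the barrier is 16.4 kcal/mol for the methoxymethyl member and 19.0 kcal/mol for the (trimethylsilyl)methyl member; the gap is 2.6 kcal/mol, and the lower barrier is the methoxymethyl member's.

The methoxymethyl member's barrier stands at 16.1 kcal/mol and the (trimethylsilyl)methyl member's at 18.0 kcal/mol in a conductor-like polarizable continuum model of acetonitrile, a gap of 1.9 kcal/mol with the methoxymethyl member as the lower.

The change from the gas phase to the conductor-like model of acetonitrile moves the methoxymethyl member's barrier by -0.3 kcal/mol and the (trimethylsilyl)methyl member's by -1.0 kcal/mol; taken as the (trimethylsilyl)methyl member's barrier less the methoxymethyl member's, the gap is +2.6 kcal/mol in the gas phase and +1.9 kcal/mol in the conductor-like model of acetonitrile, a move of 0.7 kcal/mol.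

Across 136 counted pairs of 109 reactions in this class, by size, the median move is 0.7 kcal/mol for a barrier and 0.5 kcal/mol for a gap, and eight gaps of ten move by 1.0 kcal/mol or less; the order that is called in the gas phase, in 70 pairs, stands in the conductor-like model of acetonitrile in 51, is turned round in none and is too close to call in 19; this pair is among those counted.

Where a further pair of the class comes in, the gap in the conductor-like model of acetonitrile is usually found within 1.0 kcal/mol of the gap in the gas phase; the barriers themselves move somewhat further: 0.7 kcal/mol in the median against 0.5 kcal/mol, less than twice as far; these numbers leave aside how near the continuum model comes to the truth.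

Worked on this pair: a move of 0.7 kcal/mol, within the 1.0 kcal/mol that eight of ten keep; the order of the two holds, with the methoxymethyl member the lower in the gas phase as in the conductor-like model of acetonitrile.

How often such an estimate holds was counted on some computed cases of the class; for further cases it may hold less often.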